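`[Rh+:3]<-1<-2<-3<-4(<-[c]5([c]4([c]3(C)[c-]1([c]52C)C)C)C)([N:6](C(=O)c1[cH:4]cc(cc1O)OCc1ccc(F)cc1)OC)[O:1]C(C)=[O:5]`

Start with what sits next to the metal: the amide nitrogen N6, which also carries a methoxy group, while its carbonyl leads on to an aromatic ring. That ring has a hydroxy group at an ortho position, C4 with its hydrogen H4 at the other ortho position, and a fluorobenzyl ether para to the carbonyl. Here is the step: `[Rh+:3]<-1<-2<-3<-4(<-[c]5([c]4([c]3(C)[c-]1([c]52C)C)C)C)([N:6](C(=O)c1[cH:4]cc(cc1O)OCc1ccc(F)cc1)OC)[O:1]C(C)=[O:5]>>[Rh+:3]<-1<-2<-3<-45(<-[O:1]=C([OH:5])C)([c:4]6c(C(=O)[N:6]5OC)c(cc(OCc5ccc(cc5)F)c6)O)<-[c]5([c]1([c]2(C)[c-]4([c]35C)C)C)C`. In the starting complex Rh3 holds pentamethylcyclopentadienyl and acetate, with N6 alongside them. OrbMol v2 (a neural network potential) gave energies and coordinates. The whole is neutral, as the charges drawn on the metal and on its ring cancel. What happens here is a metalation of an aromatic carbon by rhodium, with the proton passed to a bound carboxylate. In the drawing Rh3-C4 and H4-O5 form while C4-H4 breaks.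

Reading the labels: O1 is the acetate oxygen on the metal, and O5 is its carbonyl oxygen, hanging off the far side of the group. At the end of the step, the acetic acid sits on Rh3 through O1, with the former H4 on O5. The aromatic ring is now tied to the metal at C4, and a new ring runs through Rh3, N6, the amide carbon, the ipso carbon and C4.

The drawing leaves some things open. Is C4 already in touch with the metal at the start? How far along is the proton at the transition state, and does it travel in a line from C4 to O5? Does O1 keep its hold on the metal? What angles does the metal show as the new ring forms? And which form of the acetate sets the zero of the energies?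

Begin with the carbon. At the start C4 touches Rh3, though the drawing shows no bond. Rh3-C4 goes from 2.57 Å through 2.20 Å in the transition state to 2.03 Å. Now follow the proton. C4-H4 is 1.09 Å in the first minimum and 1.34 Å at the saddle. H4-O5 is 1.34 Å at the saddle and 0.99 Å in the second minimum. At the saddle point the angle C4-H4-O5 comes to 161°. Then the acetate and the angles at the metal. Rh3-O1 passes from 2.08 Å in the first minimum to 2.12 Å at the saddle point and to 2.19 Å in the second minimum. At the transition state the angle N6-Rh3-C4 is 77°, in the second minimum 79°, and at the saddle point the angle O1-Rh3-C4 comes to 103°.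

On to the energies. OrbMol v2 approximates ωB97M-V/def2-TZVPD, and a small network taught at this level on like steps corrected its electronic energies. Zero-point energy is not part of the electronic energies, and a hydrogen moves in this step. Barriers count from the starting minimum, as gas-phase electronic energy. The step takes a climb of 13.1 kcal/mol to the saddle point. The barrier comes from a single initial conformer. The barrier counts from the form with one free carboxylate arm, not from the chelate. The step ends 3.5 kcal/mol below its start, leaving a return barrier of 16.6 kcal/mol.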